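`C1CC1[N+:1](=[CH2:6])[O-:5].COC[C:9]#[C:8]C>>COC[C:9]1=[C:8](C)[CH2:6][N:1](C2CC2)[O:5]1`

`C=CC[N+:1](=[CH2:6])[O-:5].COC[C:9]#[C:8]C>>C=CC[N:1]1[CH2:6][C:8](C)=[C:9](COC)[O:5]1`

Read from left to right, both reactions drawn here are of one class: each is a 1,3-dipolar cycloaddition of a nitrone to an alkyne.

The cyclopropyl member and the allyl member use the same alkyne, with a methyl group on C8 and a methoxymethyl group on C9. Both also use a nitrone built the same way: a methylene carbon, C6, double-bonded to a positively charged N1, which also carries the negatively charged O5. Two bonds form, C6-C8 and O5-C9. The C6-N1 bond drops to a single bond, and the triple bond C8-C9 ends up as a double bond; no link between atoms is cut. The one thing changed is the group on N1. In the cyclopropyl member it is a three-membered carbon ring, joined to N1 through one ring carbon. In the allyl member it is an open three-carbon chain, joined through its methylene carbon and ending in a carbon-carbon double bond. Either way the group sits on N1, an atom that gains no new bond, right next to C6 and O5, which do. The three-membered ring and the allyl double bond come through as drawn. Each product is a neutral five-membered ring running N1, C6, C8, C9, O5, with the double bond between C8 and C9 and the changed group still on N1.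

No structure is optimised anew for either level: the geometries are those of B3LYP-D3(BJ)/def2-SVP; the zero of both barriers is the separated molecules; every barrier below is an electronic energy in the gas phase; which barrier is the lower is said only for gaps over 1.0 kcal/mol.

At B3LYP-D3(BJ)/def2-SVP the barrier is 9.3 kcal/mol for the cyclopropyl member and 7.7 kcal/mol for the allyl member: the allyl member has the lower barrier, by 1.6 kcal/mol.

At B3LYP-D3(BJ)/def2-TZVP the calculation gives 13.7 kcal/mol for the cyclopropyl member and 12.2 kcal/mol for the allyl member: the two lie 1.5 kcal/mol apart, and the allyl member has the lower barrier.

The change from B3LYP-D3(BJ)/def2-SVP to B3LYP-D3(BJ)/def2-TZVP moves the cyclopropyl member's barrier by +4.4 kcal/mol and the allyl member's by +4.5 kcal/mol; the gap, the allyl member's barrier less the cyclopropyl member's, goes from -1.6 kcal/mol to -1.5 kcal/mol: a move of 0.1 kcal/mol.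

Among 334 counted pairs that 339 reactions of the class form, a single barrier moves by a median of 4.8 kcal/mol, the gap of a pair by a median of 0.4 kcal/mol, signs left aside; eight of ten gaps stay within 0.9 kcal/mol; among the 224 pairs with a called gap at B3LYP-D3(BJ)/def2-SVP the order is the same at B3LYP-D3(BJ)/def2-TZVP for 201, the other way round for none and too close to call for 23; this pair is among those counted.

As for a further pair of this class, the gap at B3LYP-D3(BJ)/def2-TZVP is usually found within 0.9 kcal/mol of the gap at B3LYP-D3(BJ)/def2-SVP; a barrier by itself moves by 4.8 kcal/mol in the median, at least twice as far as a gap (0.4 kcal/mol); what is counted is what the change of level does to a pair's gap, not the error of either level.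

Worked on this pair: a move of 0.1 kcal/mol, within the allowance of 0.9 kcal/mol; the pair's order holds: the allyl member has the lower barrier at B3LYP-D3(BJ)/def2-SVP and at B3LYP-D3(BJ)/def2-TZVP.

How often such an estimate holds was counted on some computed cases of the class; for further cases it may hold less often.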